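Notes on this step, structures only to begin with: `c1c(=O)c2c(c3c(c4c(cc3[c:5]c2OC[CH:4]=[CH2:1])C=CC4=O)O)oc1C>>c1(O)c2c(C=CC2=O)cc2[c:5]3c(OC[C@@H:4]3[CH2:1])c3c(c21)oc(C)cc3=O`. The allyl ether oxygen sits on the ring carbon next to C5, and C5 is the ring carbon drawn as the radical centre. C4 is the inner alkene carbon of the allyl group and C1 its terminal methylene, with the ether oxygen and one methylene tying C4 to the ring. The new bond is C4-C5, and C1-C4 drops to a single bond, leaving C1 as a methylene radical in the product.

The drawing shows an attack of an aryl radical on an allyl group that closes a five-membered ring.

From the structures the forecaster reasoned that an aryl radical would be very reactive and poorly stabilized. It expected a strongly exothermic step, since a strong carbon-carbon sigma bond would form at the expense of an alkene pi bond. The forecaster concluded that the transition state should be early and that the intrinsic barrier should be small. The forecaster argued that the short tether would let the alkene reach the radical orbital only once the allyl group rotated out of the ring plane. That rotation should cost some oxygen conjugation with the ring and should keep the barrier from vanishing. The forecaster judged that the forming C4-C5 bond should be long because the tether would constrain the approach in an early transition state.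

Now the geometry: the computation gives C4-C5 measuring 2.34 Å at the saddle. The guess of 2.30 Å for C4-C5 came out 0.04 Å too short. The new bond in the product comes to C4-C5 at 1.52 Å at the product end. The alkene bond shows C1-C4 of length 1.32 Å at the path's reactant end, C1-C4 at 1.34 Å in the transition state and C1-C4 at 1.49 Å in the path's last minimum.

Next, how high is the step? Gas-phase electronic energy is meant, counted from the minimum on the reactant side. Behind energies and geometries stands OrbMol v2 (a neural network potential). The step has a barrier of 3.0 kcal/mol. The blind guess of 5.5 kcal/mol for the barrier ended up 2.5 kcal/mol too high. For the overall energy, the computation finds a reaction energy that comes to -34.8 kcal/mol from the first minimum to the last. The path began from a single starting conformer. The potential approximates ωB97M-V in def2-TZVPD.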